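Good morning, everyone: start with the drawing, before any energy. Here is the first of our two reactions: `CC[c:7]1o[cH:4][cH:3][cH:1]1.FC(F)[CH:8]=[O:2]>>CC[C@:7]12O[C@H:4]([CH:3]=[CH:1]1)[C@H:8](C(F)F)[O:2]2`. What sits on the reacting atoms? The furan `CC[c:7]1[cH:1][cH:3][cH:4]o1` carries an ethyl group on C7, and C4, on the other side of the ring oxygen, carries a hydrogen. The aldehyde `[O:2]=[CH:8]C(F)F` brings its carbonyl carbon C8 and its oxygen O2, with a difluoromethyl group on C8. In the other member the aldehyde is `[O:2]=[CH:8]c1ccccc1Cl`, with a 2-chlorophenyl group on C8. Everything else stays the same, the ethyl group included.

Which bonds must change? Two bonds form: C4-C8 and C7-O2. C3-C1 rises to a double bond, and C4-C3, C7-C1 and C8-O2 drop to single bonds. You can see, then, that the one group we varied stands directly on an atom that gains a bond.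

What should that do to the barrier? The forecaster reasoned that the barrier would be governed mostly by how electrophilic the carbonyl carbon was. It thought the ethyl group would help both members equally. The forecaster argued that the difluoromethyl group would make C8 a very hungry electrophile. It expected the 2-chlorophenyl group to stabilize its aldehyde through conjugation, and that stabilization would have to be paid for in the transition state. The forecaster concluded that the difluoromethyl member should have the lower barrier, and it judged the size of the gap as well.

Now to the energies: unless something else is named, barriers are counted from the separated molecules and given in electronic energy, in the gas phase, at ωB97M-V/def2-TZVP//B3LYP-D3(BJ)/def2-SVP. The blind forecast that the difluoromethyl member would have the lower barrier holds: the barrier in electronic energy above the separated molecules at ωB97M-V/def2-TZVP//B3LYP-D3(BJ)/def2-SVP in the gas phase for the difluoromethyl member, 13.8 kcal/mol, is lower than that for the 2-chlorophenyl member, 18.9 kcal/mol. On the size of the gap, the blind forecast of 4.0 kcal/mol for the gap by which the difluoromethyl member would lie below the other, both barriers taken in electronic energy above the separated molecules at ωB97M-V/def2-TZVP//B3LYP-D3(BJ)/def2-SVP in the gas phase, came out 1.1 kcal/mol too small, which counts as a hit. Stated from one member to the other, the barrier in electronic energy above the separated molecules at ωB97M-V/def2-TZVP//B3LYP-D3(BJ)/def2-SVP in the gas phase of the difluoromethyl member lies 5.1 kcal/mol below that of the 2-chlorophenyl member.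

Next, open up each transition state. Bond orders are Wiberg bond orders in the IAO basis, at B3LYP-D3(BJ)/def2-SVP. Which bond do you ask about first? C4-C8, the bond made at the very atom that carries our group. The two members are about the same in the mean share of their change in bond order that the two forming bonds have made and the share of its change in bond order that C4-C8 has made, all at the transition state. And what about C7-O2, the bond at the far end of the ring? The share of its change in bond order that C7-O2 has made at the transition state of the difluoromethyl member, 36%, is smaller than that at the transition state of the 2-chlorophenyl member, 43%. How do the two bonds stand within each member? C4-C8 is further along than C7-O2 at the transition state of the difluoromethyl member, and at the transition state of the 2-chlorophenyl member, C7-O2 is less advanced than C4-C8. How evenly do they change? The synchronicity at the transition state of the 2-chlorophenyl member, 0.80, is larger than that at the transition state of the difluoromethyl member, 0.72. Where on the path do these structures stand? The transition state is central in both members.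

Where does the step end? The reaction energy in electronic energy between the separate, relaxed molecules of the two sides at ωB97M-V/def2-TZVP//B3LYP-D3(BJ)/def2-SVP in the gas phase for the 2-chlorophenyl member, -1.3 kcal/mol, is higher than that for the difluoromethyl member, -7.1 kcal/mol. A second pair of barriers closes the case: the barrier in electronic energy above the separated molecules at B3LYP-D3(BJ)/def2-SVP in the gas phase for the difluoromethyl member, 11.9 kcal/mol, is lower than that for the 2-chlorophenyl member, 18.5 kcal/mol.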